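`O=c1o[cH:5][cH:4][cH:1][c:9]1Cl.c1ccc([C:8]#[CH:7])nc1>>O=C1O[C@H:5]2[CH:4]=[CH:1][C@:9]1(Cl)[CH:7]=[C:8]2c1ccccn1`

`O=c1o[cH:5][cH:4][cH:1][c:9]1Cl.[CH:7]#[CH:8]>>O=C1O[C@@H:5]2[CH:4]=[CH:1][C@@:9]1(Cl)[CH:7]=[CH:8]2`

Read from left to right, both reactions drawn here are of one class: each is a Diels-Alder reaction of a 2-pyrone with an alkyne.

Same in both: the diene partner is one molecule, a pyrone with chlorine on C9. Its six-membered ring runs from the lactone carbonyl carbon through the ring oxygen to C5, C4, C1 and C9, then back to the carbonyl carbon. C5 carries the ring oxygen, and C9 carries the chlorine and stands next to the carbonyl carbon. These two ring atoms are the ones that react. Also the same: the other partner is an alkyne, C7 and C8, with a hydrogen on C7. C9-C7 forms and C5-C8 forms, and no bond breaks as drawn. C7-C8 drops to a double bond, C9-C1 and C4-C5 drop to single bonds, and C1-C4 rises to a double bond.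

The one change sits on C8, an atom that gains a bond. In the 2-pyridyl member, C8 bears a pyridine ring, attached through the ring carbon next to the nitrogen. In the hydrogen member, C8 bears a hydrogen, and the alkyne is acetylene.

Both products are bridged bicyclic lactones. C5 and C9 are the bridgeheads, linked by three bridges of two atoms each: the ring oxygen with the carbonyl carbon, C4 with C1, and C7 with C8.

Each structure is the one optimised in the gas phase, with the solvent model added by a single-point calculation; the numbers compared are electronic energies at B3LYP-D3(BJ)/def2-SVP; a barrier means, for both members, the height above the separated molecules; two barriers that lie 1.0 kcal/mol or less apart count as too close to call.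

The 2-pyridyl member comes to a barrier of 14.0 kcal/mol in the gas phase, the hydrogen member to one of 17.9 kcal/mol; the gap is 3.9 kcal/mol, and the lower barrier is the 2-pyridyl member's.

In a conductor-like polarizable continuum model of toluene, the 2-pyridyl member has a barrier of 15.9 kcal/mol and the hydrogen member one of 18.6 kcal/mol, a gap of 2.7 kcal/mol with the 2-pyridyl member as the lower.

The change from the gas phase to the conductor-like model of toluene moves the 2-pyridyl member's barrier by +1.9 kcal/mol and the hydrogen member's by +0.7 kcal/mol; with its sign, as the hydrogen member's barrier less the 2-pyridyl member's, the gap reads +3.9 kcal/mol and then +2.7 kcal/mol: a move of 1.2 kcal/mol.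

Taking the counted pairs of the class together, 533 pairs of 315 reactions, the sizes of the moves have these medians: 0.7 kcal/mol for a barrier, 0.2 kcal/mol for a gap; for eight of ten gaps the move is 0.5 kcal/mol or less; 344 of the pairs have a gap that is called in the gas phase: in the conductor-like model of toluene the order is kept in 320 of these, turned round in none and too close to call in 24; this pair is one of those counted.

For a further pair of this class, carry the gap over from the gas phase to the conductor-like model of toluene unchanged and allow 0.5 kcal/mol, which covers eight cases of ten; against a gap's 0.2 kcal/mol, a barrier's own median move is 0.7 kcal/mol: twice as much or more; what is counted is what the change of medium does to a pair's gap, not the error of the continuum model.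

Here the gap moves by 1.2 kcal/mol, which is beyond the allowance of 0.5 kcal/mol; the order of the two holds, with the 2-pyridyl member the lower in the gas phase as in the conductor-like model of toluene.

How often such an estimate holds was counted on some computed cases of the class; for further cases it may hold less often.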